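In `O=[S:7]1(=O)[CH2:1][CH:6]=[CH:5][C:8](c2ccc(F)cc2)=[CH:4][CH2:3]1>>O=[S:7]=O.Fc1ccc(/[C:8](=[CH:5]/[CH:6]=[CH2:1])[CH:4]=[CH2:3])cc1` the bonds that have to be broken are C1-S7 and C3-S7, the two links that hold the sulfur in the ring. As drawn, from left to right, this step is a cheletropic loss of sulfur dioxide from a 2,7-dihydrothiepine 1,1-dioxide to a hexa-1,3,5-triene whose middle double bond is cis along the chain.

The left side is a single molecule, `O=[S:7]1(=O)[CH2:1][CH:6]=[CH:5][C:8](c2ccc(F)cc2)=[CH:4][CH2:3]1`, a seven-membered ring of six carbons and one sulfur. From the sulfur the ring atoms run S7, C1, C6, C5, C8, C4, C3, and C3 closes back onto S7. The ring's two double bonds are C6-C5 and C8-C4, joined through the single bond C5-C8. C1 and C3 are methylene groups, each bonded to S7 and carrying two hydrogens. S7 carries two oxygens, each by a double bond. C8 carries a phenyl ring with a fluorine para to the point of attachment, while C6, C5 and C4 carry one hydrogen each. Between S7 and C8 the ring has two carbons on the C3 side and three on the C1 side.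

The right side holds two molecules. One is `O=[S:7]=O`, sulfur dioxide, made of S7 and its two oxygens. The other is `[CH2:1]=[CH:6]/[CH:5]=[C:8](\[CH:4]=[CH2:3])c1ccc(F)cc1`, an open chain of six carbons in the order C1, C6, C5, C8, C4, C3, with C1 and C3 as its two methylene ends. No bond joins two atoms that were apart in the reactant. C1-C6 rises to a double bond. C5-C8 rises to a double bond. C4-C3 rises to a double bond. C6-C5 drops to a single bond. C8-C4 drops to a single bond. The fluorophenyl ring now stands on C8, one carbon of the chain's middle double bond, and C5, the other carbon of that double bond, carries a hydrogen.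

Both levels are run on one set of geometries, from B3LYP-D3(BJ)/def2-SVP; the comparison is of electronic energies in the gas phase; each reaction energy is taken between the separate, relaxed molecules of the two sides. The reaction energy of this step is 13.8 kcal/mol at B3LYP-D3(BJ)/def2-SVP, 17.2 kcal/mol at B3LYP-D3(BJ)/def2-TZVP; that is a shift of +3.4 kcal/mol. Within the class, over 137 counted steps, the median shift is +3.2 kcal/mol and eight of ten fall between +1.7 kcal/mol and +3.9 kcal/mol; among those counted, this step lies inside that span. On a further step of the class, the reaction energy at B3LYP-D3(BJ)/def2-TZVP is estimated as the one at B3LYP-D3(BJ)/def2-SVP plus 3.2 kcal/mol, with a margin of 1.5 kcal/mol, that span's farthest reach from its median; that margin is on the change of level alone. For this step the rule yields 13.8 kcal/mol plus 3.2 kcal/mol, that is 17.0 kcal/mol; at B3LYP-D3(BJ)/def2-TZVP the calculation gives 17.2 kcal/mol; the difference, 0.2 kcal/mol, is inside the margin.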